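`Br[c:9]1[cH:1][cH:3]o[cH:8]1.O=C/[CH:5]=[CH:2]/Cl`

Let us start with the bonds. C3-C5 forms and C8-C2 forms; these join the two carbons next to the ring oxygen of `Br[c:9]1[cH:1][cH:3]o[cH:8]1` to the two alkene carbons of `O=C/[CH:5]=[CH:2]/Cl`. Within the furan, C3-C1 drops to a single bond and C9-C8 drops to a single bond, while C1-C9 rises to a double bond. In the aldehyde partner, C5-C2 drops to a single bond. C9 carries the bromine, C2 the chlorine, C5 the formyl group. What we draw on the right of the board is the oxygen-bridged bicycle `O=C[C@H:5]1[C@H:3]2O[C@H:8]([C:9](Br)=[CH:1]2)[C@@H:2]1Cl`.

At the saddle point the reacting atoms form a ring of six atoms, and the arrangement we are looking at is the exo one, with the enal s-cis. We found this geometry, and the minima on both sides of it, at B3LYP-D3(BJ)/def2-SVP in the gas phase; every other level we write up is a single point on those same structures.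

Now the open questions. How high is the barrier at the geometry's own level? What does each other level make of it, and of the reaction energy?

We settle one convention at this point: energies are given in electronic energy at B3LYP-D3(BJ)/def2-SVP in the gas phase, unless something else is named, and a barrier is counted from the separated molecules. Our starting entry is a barrier of 15.8 kcal/mol in electronic energy above the separated molecules at B3LYP-D3(BJ)/def2-SVP in the gas phase, and beside it we write a -9.7 kcal/mol reaction energy in electronic energy between the separate, relaxed molecules of the two sides at B3LYP-D3(BJ)/def2-SVP in the gas phase.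

We stay with the same family of names and take the triple-zeta entry next, which is a barrier of 20.1 kcal/mol in electronic energy above the separated molecules at B3LYP-D3(BJ)/def2-TZVP//B3LYP-D3(BJ)/def2-SVP in the gas phase. As for the shift, going from B3LYP-D3(BJ)/def2-SVP to B3LYP-D3(BJ)/def2-TZVP//B3LYP-D3(BJ)/def2-SVP, in electronic energy in the gas phase, raises the barrier, counted from the separated molecules, by 4.3 kcal/mol. The product side here comes with a -4.4 kcal/mol reaction energy in electronic energy between the separate, relaxed molecules of the two sides at B3LYP-D3(BJ)/def2-TZVP//B3LYP-D3(BJ)/def2-SVP in the gas phase.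

Next on the board is a barrier of 25.3 kcal/mol in electronic energy above the separated molecules at B3LYP/6-31G(d)//B3LYP-D3(BJ)/def2-SVP in the gas phase. Against our starting entry, going from B3LYP-D3(BJ)/def2-SVP to B3LYP/6-31G(d)//B3LYP-D3(BJ)/def2-SVP, in electronic energy in the gas phase, raises the barrier, counted from the separated molecules, by 9.5 kcal/mol. Its companion is a -2.1 kcal/mol reaction energy in electronic energy between the separate, relaxed molecules of the two sides at B3LYP/6-31G(d)//B3LYP-D3(BJ)/def2-SVP in the gas phase.

Then we turn to a barrier of 17.3 kcal/mol in electronic energy above the separated molecules at M06-2X/6-31G(d)//B3LYP-D3(BJ)/def2-SVP in the gas phase, paired with a -15.6 kcal/mol reaction energy in electronic energy between the separate, relaxed molecules of the two sides at M06-2X/6-31G(d)//B3LYP-D3(BJ)/def2-SVP in the gas phase. Going from B3LYP-D3(BJ)/def2-SVP to M06-2X/6-31G(d)//B3LYP-D3(BJ)/def2-SVP, in electronic energy in the gas phase, raises the barrier, counted from the separated molecules, by 1.5 kcal/mol.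

The remaining row holds a barrier of 16.2 kcal/mol in electronic energy above the separated molecules at PBE0-D3(BJ)/def2-TZVP//B3LYP-D3(BJ)/def2-SVP in the gas phase and a -14.2 kcal/mol reaction energy in electronic energy between the separate, relaxed molecules of the two sides at PBE0-D3(BJ)/def2-TZVP//B3LYP-D3(BJ)/def2-SVP in the gas phase. For this row, going from B3LYP-D3(BJ)/def2-SVP to PBE0-D3(BJ)/def2-TZVP//B3LYP-D3(BJ)/def2-SVP, in electronic energy in the gas phase, moves the barrier, counted from the separated molecules, by 0.4 kcal/mol, which counts as about the same.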